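Start with the drawing, and with the groups on and next to the reacting atoms: `C[S@:2](=[O:6])[C:7](C)(C)[CH2:1]C1CCC1>>C[S:2][OH:6].C[C:7](C)=[CH:1]C1CCC1`. As drawn, from left to right, this step is a sulfoxide syn elimination. What do you see on the left? Sulfur S2 carries a methyl group, the oxygen O6 and the carbon C7, and the drawing fixes its configuration. C7 bears two methyl groups and is joined to C1. C1 carries a cyclobutyl group, the hydrogen H1 and one further hydrogen. And what stands on the right? You find two separate molecules. One is the alkene `C[C:7](C)=[CH:1]C1CCC1`, where C7, with its two methyl groups, is double-bonded to C1, and C1 bears the cyclobutyl group and one hydrogen. The other is `C[S:2][OH:6]`, where S2 carries its methyl group and a single bond to O6, and O6 bears the former H1. Which bond is new? H1-O6 forms, as H1 passes from C1 to O6. Which bonds are gone? H1-C1 breaks, and C7-S2 breaks. What else changes in the drawing? C1-C7 rises to a double bond, and the sulfur-oxygen bond, drawn double on the left, is drawn single on the right. One set of geometries, optimised at B3LYP-D3(BJ)/def2-SVP, serves both levels; the energies are electronic, in the gas phase; a reaction energy is the difference between the separate, relaxed molecules of the two sides. This step's reaction energy reads 1.1 kcal/mol at B3LYP/def2-SVP and 11.7 kcal/mol at B3LYP-D3(BJ)/def2-SVP, a shift of +10.6 kcal/mol. Among the 121 steps counted for this class, the median shift is +8.4 kcal/mol, with eight of ten between +6.2 kcal/mol and +11.4 kcal/mol; not among those counted, this step lies inside that span. As to a further step of the class, the reaction energy at B3LYP-D3(BJ)/def2-SVP is estimated as the one at B3LYP/def2-SVP plus 8.4 kcal/mol, give or take 3.0 kcal/mol, as far as that span reaches from the median; what the margin covers is the shift's spread among the counted steps, not the error of either level. Worked on this step, 1.1 kcal/mol plus 8.4 kcal/mol makes 9.5 kcal/mol, where B3LYP-D3(BJ)/def2-SVP gives 11.7 kcal/mol; the two values lie 2.2 kcal/mol apart, inside the margin; the rule aside, 10.6 kcal/mol separates the value at B3LYP/def2-SVP from the value at B3LYP-D3(BJ)/def2-SVP.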